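`CC(C)C[C:4]([C:3](C)=[O:1])=[C:2]=[O:5].CO[C:7]#[CH:8]>>CO[c:7]1[o:1][c:3](C)[c:4](CC(C)C)[c:2](=[O:5])[cH:8]1`

`C[C:3](=[O:1])[C:4](c1cccnc1)=[C:2]=[O:5].CO[C:7]#[CH:8]>>CO[c:7]1[o:1][c:3](C)[c:4](-c2cccnc2)[c:2](=[O:5])[cH:8]1`

Each of the two reactions drawn here, read from left to right, is a [4+2] cycloaddition of an alpha-oxoketene with an alkyne to a 4H-pyran-4-one.

The single change between the two structures lies on C4: the isobutyl member carries an isobutyl group there, bonded through its methylene carbon, and the 3-pyridyl member carries a 3-pyridyl group, bonded through a carbon of the pyridine ring. In each member, the ketene partner is an alpha-oxoketene: C4 is doubly bonded to C2, C2 is doubly bonded to O5, and C4 also bears an acetyl group, whose carbonyl consists of C3 and O1, with a methyl group on C3. The alkyne partner in both is methoxyacetylene, a terminal alkyne in which C7 bears the methoxy group and C8 bears hydrogen. Two bonds form, O1-C7 and C2-C8, and none breaks. O1-C3 drops to a single bond, C4-C2 drops to a single bond, C3-C4 rises to a double bond, and C7-C8 drops to a double bond. C4 is an end of neither new bond; it stands directly next to C2, an end of the new C2-C8 bond. Each product holds a six-membered ring with one oxygen in it. The ring runs through O1, C3, C4, C2, C8 and C7; C2 carries O5 as a ring carbonyl, C7 the methoxy group, C3 the methyl group, and C4 the isobutyl group in the isobutyl member and the 3-pyridyl group in the 3-pyridyl member.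

Either member's barrier starts from the separated molecules; a gap is called only where it is larger than 1.0 kcal/mol; the energies at both levels rest on the geometries optimised at B3LYP-D3(BJ)/def2-SVP; the kind of energy and the medium stay the same throughout: electronic energy, in the gas phase.

At B3LYP/def2-SVP, the isobutyl member has a barrier of 12.7 kcal/mol and the 3-pyridyl member one of 11.9 kcal/mol; with 0.8 kcal/mol between the two, the barriers are too close to call.

For the isobutyl member the barrier at B3LYP-D3(BJ)/def2-SVP is 7.2 kcal/mol, for the 3-pyridyl member it is 5.6 kcal/mol; the 3-pyridyl member's is the lower by 1.6 kcal/mol.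

The change from B3LYP/def2-SVP to B3LYP-D3(BJ)/def2-SVP moves the isobutyl member's barrier by -5.5 kcal/mol and the 3-pyridyl member's by -6.3 kcal/mol; the gap, the 3-pyridyl member's barrier less the isobutyl member's, goes from -0.8 kcal/mol to -1.6 kcal/mol: a move of 0.8 kcal/mol.

Among 299 counted pairs that 216 reactions of the class form, 5.7 kcal/mol is the median size of a barrier's move and 0.3 kcal/mol that of a gap's; eight of ten gaps move by 0.6 kcal/mol or less; where the gap is called at B3LYP/def2-SVP, in 177 pairs, the order holds at B3LYP-D3(BJ)/def2-SVP in 172, turns in none and is too close to call in 5; this pair is among those counted.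

Should a further pair of this class come up, the gap at B3LYP-D3(BJ)/def2-SVP is estimated as the gap at B3LYP/def2-SVP, plus or minus 0.6 kcal/mol in eight cases of ten; against a gap's 0.3 kcal/mol, a barrier's own median move is 5.7 kcal/mol: twice as much or more; these numbers are on the change of level alone, not on how true either level is.

Here the gap moves by 0.8 kcal/mol, which is beyond the allowance of 0.6 kcal/mol; and an order that cannot be called at B3LYP/def2-SVP is called at B3LYP-D3(BJ)/def2-SVP: the lower barrier is the 3-pyridyl member's.

How often such an estimate holds was counted on some computed cases of the class; for further cases it may hold less often.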